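`C[Si](C)(C)[C-:6]([CH:1]=[CH2:9])[N+:2](C)=[CH2:7]>>C[Si](C)(C)[C:6]1=[CH:1][CH2:9][CH2:7][N:2]1C`

`C[N+:2]([C-:6](c1ccc([N+](=O)[O-])cc1)[CH:1]=[CH2:9])=[CH2:7]>>C[N:2]1[C:6](c2ccc([N+](=O)[O-])cc2)=[CH:1][CH2:9][CH2:7]1`

Read from left to right, both reactions drawn here are of one class: each is a 1,5-electrocyclisation of a C-vinyl azomethine ylide.

The same chain of five atoms runs through both reactions, from C7 through N2, C6 and C1 to C9. In the trimethylsilyl member and in the 4-nitrophenyl member alike, N2 carries a methyl group and a formal positive charge, and it is double-bonded to the methylene carbon C7. C6 carries a formal negative charge and is bonded to N2 and to C1. C1 is the inner carbon of a vinyl group, and C9 is the methylene end of that vinyl group. The new bond C7-C9 forms between the two ends of the chain and closes a ring. N2-C7 drops to a single bond, C1-C9 drops to a single bond, and C6-C1 rises to a double bond. No bond breaks as drawn. The one group that differs stands on C6: in the trimethylsilyl member it is a trimethylsilyl group, attached through silicon, and in the 4-nitrophenyl member it is a 4-nitrophenyl group, attached through a ring carbon, with the nitro group at the opposite position of the benzene ring. C6 is the central atom of the chain, two bonds away from C7 and two bonds away from C9; it keeps its three neighbours. Each product holds a five-membered ring with one nitrogen atom. The ring atoms, in sequence, are N2, C6, C1, C9 and C7; N2 keeps its methyl group, C6 keeps the varied group, and the formal charges on N2 and C6 are gone.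

The two barriers have one kind of zero: the reactant at its lowest located minimum; the geometries come from the gas phase for both media; at 1.0 kcal/mol or less a gap counts as too close to call; the numbers compared are electronic energies at B3LYP-D3(BJ)/def2-SVP.

The barriers in the gas phase are 9.2 kcal/mol for the trimethylsilyl member and 11.5 kcal/mol for the 4-nitrophenyl member, a gap of 2.3 kcal/mol with the trimethylsilyl member as the lower.

The trimethylsilyl member comes to a barrier of 9.6 kcal/mol in a conductor-like polarizable continuum model of toluene, the 4-nitrophenyl member to one of 12.0 kcal/mol; the trimethylsilyl member's is the lower by 2.4 kcal/mol.

Going from the gas phase to the conductor-like model of toluene, the barrier of the trimethylsilyl member moves by +0.4 kcal/mol, that of the 4-nitrophenyl member by +0.5 kcal/mol; the 4-nitrophenyl member's barrier less the trimethylsilyl member's makes a gap of +2.3 kcal/mol before the change and of +2.4 kcal/mol after, a move of 0.1 kcal/mol.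

For the 123 pairs counted in this class, which 79 reactions make up, 0.1 kcal/mol is the median size of a barrier's move and 0.1 kcal/mol that of a gap's; eight of ten gaps move by 0.5 kcal/mol or less; among the 61 pairs with a called gap in the gas phase the order is the same in the conductor-like model of toluene for 52, the other way round for none and too close to call for 9; this pair is one of those counted.

Where a further pair of the class comes in, what the gap is in the gas phase serves as the estimate in the conductor-like model of toluene, and 0.5 kcal/mol is what eight of ten keep within; the barriers themselves move no further in this class: 0.1 kcal/mol in the median against 0.1 kcal/mol; these numbers leave aside how near the continuum model comes to the truth.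

Here the gap moves by 0.1 kcal/mol and so lies within the 0.5 kcal/mol that eight of ten keep; the pair's order holds: the trimethylsilyl member has the lower barrier in the gas phase and in the conductor-like model of toluene.

How often such an estimate holds was counted on some computed cases of the class; for further cases it may hold less often.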